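How high is the barrier of this step, when one saddle point can be quoted as several different numbers?

Start with the drawing: `[CH:3]#[N+:5][S-:1].c1coc([C:2]2=[CH:6]CCC2)c1>>c1coc([C@@:2]23CCC[C@@H:6]2[S:1][N:5]=[CH:3]3)c1`. In `[CH:3]#[N+:5][S-:1]`, C3 carries a hydrogen and is bonded to N5, and N5 carries S1. In `[CH:6]1=[C:2](c2ccco2)CCC1`, C2 bears the furan ring, and C6, its partner in the double bond, bears one hydrogen. Both alkene carbons belong to the carbocycle. The new bonds C3-C2 and S1-C6 form, C2-C6 drops to a single bond, and C3-N5 drops from a triple to a double bond.

As drawn, from left to right, this step is a 1,3-dipolar cycloaddition of a nitrile sulfide to an alkene.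

Before any number, consider what a forecaster made of these structures. The forecaster reasoned that this dipole was very reactive. It expected the furan ring to lower the alkene's energy through conjugation. The ring should also make the alkene a better donor toward the carbon end of the dipole. Forming the new bond at C2 was thought to carry a cost. The forecaster concluded that the barrier should stand above that of an unsubstituted alkene. It expected the reaction to release energy because two pi bonds would be traded for two sigma bonds. Lost furan conjugation and a new quaternary centre at C2 should temper that release.

Now we need a convention. Energies are given in electronic energy at ωB97M-V/def2-TZVP//B3LYP-D3(BJ)/def2-SVP in the gas phase, unless something else is named, and a barrier is counted from the separated molecules. On that footing, the saddle point stands at a 9.1 kcal/mol barrier in electronic energy above the separated molecules at ωB97M-V/def2-TZVP//B3LYP-D3(BJ)/def2-SVP in the gas phase. The blind forecast of 13.0 kcal/mol for the barrier in electronic energy above the separated molecules at ωB97M-V/def2-TZVP//B3LYP-D3(BJ)/def2-SVP in the gas phase came out 3.9 kcal/mol too high.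

Next, let us walk through the kinds of energy. The first correction gives a 10.3 kcal/mol barrier in electronic energy with zero-point energy above the separated molecules at ωB97M-V/def2-TZVP//B3LYP-D3(BJ)/def2-SVP in the gas phase. After that comes a 9.5 kcal/mol barrier in enthalpy above the separated molecules at ωB97M-V/def2-TZVP//B3LYP-D3(BJ)/def2-SVP in the gas phase. The next stage brings a 21.6 kcal/mol barrier in free energy (harmonic, 1 atm) above the separated molecules at ωB97M-V/def2-TZVP//B3LYP-D3(BJ)/def2-SVP in the gas phase.

The soft vibrations can be handled another way. The treatment after Grimme gives each vibration an entropy between that of a harmonic oscillator and that of a free rotor, the softer the vibration the closer to the rotor, while zero-point energy and enthalpy stay harmonic. With it, the calculation has a 22.1 kcal/mol barrier in free energy (low modes after Grimme, 1 atm) above the separated molecules at ωB97M-V/def2-TZVP//B3LYP-D3(BJ)/def2-SVP in the gas phase.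

The standard state remains. Here the harmonic treatment has a 19.7 kcal/mol barrier in free energy (harmonic, 1 M) above the separated molecules at ωB97M-V/def2-TZVP//B3LYP-D3(BJ)/def2-SVP in the gas phase. The Grimme treatment has a 20.2 kcal/mol barrier in free energy (low modes after Grimme, 1 M) above the separated molecules at ωB97M-V/def2-TZVP//B3LYP-D3(BJ)/def2-SVP in the gas phase.

Now keep the geometries and change the method. With the saddle point and the minima on both sides kept as optimised at B3LYP-D3(BJ)/def2-SVP, the barrier in electronic energy above the separated molecules in the gas phase comes to 5.2 kcal/mol at B3LYP-D3(BJ)/def2-SVP, 8.8 kcal/mol at M06-2X/6-31G(d), 10.7 kcal/mol at M06-2X/def2-TZVP, 6.4 kcal/mol at PBE0-D3(BJ)/def2-TZVP and 9.1 kcal/mol at ωB97M-V/def2-TZVP.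

Each of these can also be read as a shift. Going from B3LYP-D3(BJ)/def2-SVP to M06-2X/6-31G(d)//B3LYP-D3(BJ)/def2-SVP, in electronic energy in the gas phase, raises the barrier, counted from the separated molecules, by 3.6 kcal/mol. Likewise, going from B3LYP-D3(BJ)/def2-SVP to M06-2X/def2-TZVP//B3LYP-D3(BJ)/def2-SVP, in electronic energy in the gas phase, raises the barrier, counted from the separated molecules, by 5.5 kcal/mol. Finally, going from B3LYP-D3(BJ)/def2-SVP to PBE0-D3(BJ)/def2-TZVP//B3LYP-D3(BJ)/def2-SVP, in electronic energy in the gas phase, raises the barrier, counted from the separated molecules, by 1.2 kcal/mol.

Where does the step lead? The path ends with a reaction energy in electronic energy between the minima at the two ends of the path at B3LYP-D3(BJ)/def2-SVP in the gas phase that comes to -33.4 kcal/mol. The same geometries have a reaction energy in electronic energy between the minima at the two ends of the path at ωB97M-V/def2-TZVP//B3LYP-D3(BJ)/def2-SVP in the gas phase that comes to -43.3 kcal/mol. The relaxed molecules give a reaction energy in electronic energy between the separate, relaxed molecules of the two sides at ωB97M-V/def2-TZVP//B3LYP-D3(BJ)/def2-SVP in the gas phase that comes to -50.9 kcal/mol. The blind forecast of -48.0 kcal/mol for the reaction energy in electronic energy between the separate, relaxed molecules of the two sides at ωB97M-V/def2-TZVP//B3LYP-D3(BJ)/def2-SVP in the gas phase came out 2.9 kcal/mol too high.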